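Take nothing on trust, and start at the reactant end, with the drawing itself: `C[C:3]1=[N+:1]([O-:9])CCC1.CO/[CH:8]=[CH:7]/C>>CO[C@@H:8]1[C@:3]2(C)CCC[N:1]2[O:9][C@H:7]1C`. Two separate molecules stand there. In the cyclic one, a five-membered ring holds N1 and C3 joined by a double bond. C3 carries a methyl group, N1 carries the formal positive charge, and O9, bonded to N1, carries the formal negative charge. The other three ring atoms are methylene groups. In the open-chain molecule, C8 and C7 are joined by a double bond and each carries one hydrogen; C8 bears the methoxy group and C7 bears a methyl group. The step drawn here, read from left to right, is a 1,3-dipolar cycloaddition of a nitrone to an alkene.

Read the labels with care, for they say which atom meets which. C3 meets C8, the carbon with the methoxy group, and O9 meets C7, the carbon with the methyl group. C3-C8 forms and O9-C7 forms, and a new five-membered ring closes through C3, C8, C7, O9 and N1. C3-N1 drops to a single bond, and so does C8-C7. The formal charges on N1 and O9 are gone from the right-hand side. A drawing shows the two ends; heights and distances along the way need a calculation, and its terms come next. Here the level is B3LYP-D3(BJ)/def2-SVP in the gas phase, energies are told in electronic energy and a barrier is measured from the complex of the two partners, save where something else is named. Bond orders are Wiberg bond orders in the IAO basis and charges are IAO charges.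

What really separates C3 from C8, and O9 from C7, part of the way up? 24% of the way along the stretch of the path in which the bonds change, the electronic energy at B3LYP-D3(BJ)/def2-SVP in the gas phase lies 13.7 kcal/mol above the complex of the two partners; C3-C8 measures 2.45 Å (bond order 0.13), O9-C7 measures 2.31 Å (0.13). A sceptic now wants the summit of the path located. Where does the transition state lie? 51% of the stretch of the path in which the bonds change lies before the transition state. How high does it stand? The path's own figure is a barrier that comes to 19.7 kcal/mol above the complex of the two partners, in electronic energy at B3LYP-D3(BJ)/def2-SVP in the gas phase. Is one method to be trusted alone? The computed check on the same saddle point is a barrier that comes to 22.4 kcal/mol above the complex of the two partners, in electronic energy at ωB97M-V/def2-TZVP//B3LYP-D3(BJ)/def2-SVP in the gas phase. And how far have C3-C8 and O9-C7 moved at that saddle point? At the transition state the two forming bonds stand, on average, at 41% of their change in bond order; under 40% counts as early and over 60% as late, so it is central; the per cent of the stretch measures something else, the place on the way. Along the path the bonds change in one stage.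

What lengths do C3-C8 and O9-C7 reach on the descent? 97% of the way along the stretch of the path in which the bonds change, the electronic energy at B3LYP-D3(BJ)/def2-SVP in the gas phase lies 6.9 kcal/mol below the complex of the two partners; C3-C8 measures 1.66 Å (bond order 0.89), O9-C7 measures 1.57 Å (0.86). The path goes on beyond the point at 97% of that stretch: the energy there is still 7.7 kcal/mol above the minimum at the product end of the path. The step carries a reaction energy that comes to -14.6 kcal/mol between the minima at the two ends of the path, in electronic energy at B3LYP-D3(BJ)/def2-SVP in the gas phase.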